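`N#C[C:8]#[C:6][CH2:2][B:4]1OCCO1.CC(C)[CH:5]=[O:7]`

Which number is the barrier of this step, when one saddle point can be quoted as several?

Bonds C8-C5 and B4-O7 have to form and C2-B4 has to break in `N#C[C:8]#[C:6][CH2:2][B:4]1OCCO1.CC(C)[CH:5]=[O:7]>>CC(C)[C@@H:5]([C:8](C#N)=[C:6]=[CH2:2])[O:7][B:4]1OCCO1`. As drawn, from left to right, this step is a propargylboration of an aldehyde, in which the far end of the triple bond takes the carbonyl carbon over a ring of six. Read along the chain: C8 carries the cyano group, C6 is the other end of the triple bond, and C2 is the methylene carbon that holds the boron of the five-membered ring. C5 and O7 are the carbonyl pair of the aldehyde. In the product, C6-C2 rises to a double bond, C8-C6 drops to a double bond, and O7-C5 drops to a single bond.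

Now your question, in parts. How high is the saddle point? Which kind of energy measures that height? And where does the count begin?

Let us agree on a convention: unless something else is named, an energy here is an electronic energy at ωB97M-V/def2-TZVP on geometries from B3LYP-D3(BJ)/def2-SVP in the gas phase and a barrier is counted from the separated molecules. On that convention the calculation finds a 5.9 kcal/mol barrier at ωB97M-V/def2-TZVP//B3LYP-D3(BJ)/def2-SVP in the gas phase, in electronic energy, above the separated molecules.

Now take the kinds of energy one at a time, keeping the same zero. Zero-point energy comes next, and the step carries a 7.5 kcal/mol barrier at ωB97M-V/def2-TZVP//B3LYP-D3(BJ)/def2-SVP in the gas phase, in electronic energy with zero-point energy, above the separated molecules. The enthalpy of activation is the enthalpy of the transition state minus that of the starting point, with vibrational and thermal energy counted in at constant pressure. For this step, enthalpy brings a 6.4 kcal/mol barrier at ωB97M-V/def2-TZVP//B3LYP-D3(BJ)/def2-SVP in the gas phase, in enthalpy, above the separated molecules. Free energy is the next kind, and the saddle point stands at a 23.3 kcal/mol barrier at ωB97M-V/def2-TZVP//B3LYP-D3(BJ)/def2-SVP in the gas phase, in free energy (harmonic, 1 atm), above the separated molecules. Treating the low modes separately brings us to a 22.7 kcal/mol barrier at ωB97M-V/def2-TZVP//B3LYP-D3(BJ)/def2-SVP in the gas phase, in free energy (low modes after Grimme, 1 atm), above the separated molecules. The standard state is a further switch. With it changed, the harmonic treatment stands at a 21.4 kcal/mol barrier at ωB97M-V/def2-TZVP//B3LYP-D3(BJ)/def2-SVP in the gas phase, in free energy (harmonic, 1 M), above the separated molecules. The treatment of low modes then stands at a 20.8 kcal/mol barrier at ωB97M-V/def2-TZVP//B3LYP-D3(BJ)/def2-SVP in the gas phase, in free energy (low modes after Grimme, 1 M), above the separated molecules.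

That leaves the zero of the count. The two partners can also meet as a complex, the minimum at the reactant end of the path. Move the zero there, and the step carries a 14.7 kcal/mol barrier at ωB97M-V/def2-TZVP//B3LYP-D3(BJ)/def2-SVP in the gas phase, in electronic energy, above the complex of the two partners. The same zero serves for free energy, where the step carries a 17.5 kcal/mol barrier at ωB97M-V/def2-TZVP//B3LYP-D3(BJ)/def2-SVP in the gas phase, in free energy (low modes after Grimme, 1 M), above the complex of the two partners. How far apart do the two zeros lie? Counted from the complex of the two partners the barrier in electronic energy at B3LYP-D3(BJ)/def2-SVP in the gas phase is 11.6 kcal/mol higher than counted from the separated molecules. One caution: in a basis of this size each partner borrows the other's basis functions once the two are close, which lowers the complex and the transition state by a few kcal/mol against the separated molecules (basis-set superposition).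

The path ends with a reaction energy of -29.2 kcal/mol at B3LYP-D3(BJ)/def2-SVP in the gas phase, in electronic energy, between the minima at the two ends of the path. The step has a reaction energy of -31.8 kcal/mol at ωB97M-V/def2-TZVP//B3LYP-D3(BJ)/def2-SVP in the gas phase, in electronic energy, between the minima at the two ends of the path.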